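I look first at what sits next to the metal. `[Au+:3]<-1(<-[P:2](C2CCCCC2)(c2c(-c3c(cccc3OC)OC)cccc2)C2CCCCC2)<-[C:5](C)#[C:4]1c1c([NH2:1])c(cc(c1)OC)-c1ccc([nH]1)C(N)=O>>[Au:3](<-[P:2](c1c(-c2c(OC)cccc2OC)cccc1)(C1CCCCC1)C1CCCCC1)[C:4]1c2cc(cc(c2[NH2+:1][C:5]=1C)-c1[nH]c(cc1)C(=O)N)OC`. In the starting complex Au3 carries a dimethoxybiphenylyl dicyclohexylphosphine. Its other neighbours are C4 and C5, the alkyne carbons, held side-on. C5 carries a methyl group. C4 sits on a benzene ring, and the ring carbon beside that one carries N1, an amino group. Further round the same ring I find a pyrrole ring with a primary amide, and then a methoxy group. What happens here is the closure of a five-membered ring by a neighbouring heteroatom on a gold-bound alkyne. By the drawing, C5-N1 forms while Au3-C5 breaks. The new ring holds N1, C5, C4 and the benzene carbons between them. In the final form gold sits on C4 alone, and N1 keeps both hydrogens and bears the positive charge. Structures and energies were produced by OrbMol v2 (a neural network potential). The system bears a single positive charge overall, and no counterion was included.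

The forecaster was given the drawing, the kind of step, the method and a note on the starting form, and no number. It read the step as an endo-type closure, with N1 reaching C5 while gold slid onto C4, and it gave the methyl a double role, polarising the alkyne and adding a little crowding. It judged the cationic gold under that large, electron-rich phosphine a good activator but not an extreme one, with the anti approach of nitrogen left open and the flanking dimethoxyaryl ring lending weak support as the metal slipped. It rated N1 a moderate nucleophile, its lone pair partly delocalised into the ring, the ortho pyrrolyl group adding some twisting, and the para methoxy group lifting its donor power slightly. The nitrogen had to reach across a rigid alkyne, and that strain led the forecaster to a moderate barrier. For the product it weighed a strong gold-vinyl bond and a pi bond turned sigma against a non-aromatic ammonium centre, with no base at hand and aniline conjugation lost, and it settled on mild exothermicity. It placed the saddle moderately early to central, with gold already well on its way to C4.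

Now the calculation. OrbMol v2 aims to copy ωB97M-V/def2-TZVPD, and a small network trained at this level on like steps corrected the electronic energies. The electronic energies hold no zero-point energy. Barriers are counted from the starting form, as gas-phase electronic energy. I read a climb of 14.3 kcal/mol to the saddle point. A single starting conformer lies behind the barrier. The guess for the barrier, 13.0 kcal/mol, was 1.3 kcal/mol too low. Then I turn to the end point. The second minimum sits 6.3 kcal/mol below the first. That leaves 20.6 kcal/mol for the reverse step. For the end minus the start the forecast was -5.0 kcal/mol, 1.3 kcal/mol too high.

Next I go to the atoms. What does the forming bond do? C5-N1 goes from 2.26 Å at the top of the barrier to 1.51 Å in the final form. On C5-N1 at the saddle point the forecaster named 2.02 Å, which is 0.24 Å too short. And the bond that breaks? At the top of the barrier Au3-C5 reads 2.77 Å; it is 2.28 Å in the starting form and 3.10 Å in the final form. The guess for Au3-C5 in the transition structure, 2.70 Å, turned out 0.07 Å too short. I read on. In the starting form Au3-C4 is 2.31 Å, at the top of the barrier 2.11 Å, in the final form 2.06 Å. In the starting form C4-C5 is 1.23 Å, at the top of the barrier 1.26 Å, in the final form 1.33 Å. The surroundings of the metal come last. The angle Au3-C4-C5 reads 108° at the top of the barrier, against 73° in the starting form and 131° in the final form. The angle P2-Au3-C4 passes from 168° at the top of the barrier to 169° in the final form. In the starting form Au3-P2 is 2.31 Å, at the top of the barrier 2.30 Å, in the final form 2.31 Å.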